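`CCC/[C:5](C)=[S+:2]/[O-:7].c1cc([C:9]#[CH:4])co1`

Five atoms make up the ring in which the bonds change: C5, S2, O7, C4 and C9. The three-atom part, C5, S2 and O7, belongs to `CCC/[C:5](C)=[S+:2]/[O-:7]`. In this molecule C5 carries a methyl group and a propyl group and is doubly bonded to S2, and S2 carries O7. As drawn, S2 bears a formal positive charge and O7 a formal negative charge. Across the double bond between C5 and S2, the propyl group stands trans to O7 and the methyl group stands cis to it. The two-atom part, C9 and C4, belongs to `c1cc([C:9]#[CH:4])co1`. This molecule is a furan with an ethynyl group on a ring carbon that is not bonded to the ring oxygen. Within the ethynyl group, C9 is the substituted carbon of the triple bond and is joined to the furan, while C4 is the terminal carbon and carries one hydrogen.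

In the reaction, C5 bonds to C9 and O7 bonds to C4, so C5-C9 and O7-C4 are the two new bonds, and they close the ring. In the same step, C5-S2 drops to a single bond and C9-C4 drops to a double bond. The product is `CCC[C@:5]1(C)[S:2][O:7][CH:4]=[C:9]1c1ccoc1`, in which the ring runs C5, S2, O7, C4, C9 and back to C5. The formal charges of the drawn reactant are absent from it. C5 is now a saturated stereocentre, drawn with one configuration, and it keeps the methyl and propyl groups beside its bonds to S2 and C9. C9 keeps the furan, and C4 keeps its hydrogen. The furan itself is drawn unchanged, and it stands on the new ring as a substituent on C9.

As drawn, this reaction is a 1,3-dipolar cycloaddition of a sulfine (a thiocarbonyl oxide) to an alkyne; a card of that class is counted over 33 such reactions that we have computed ourselves, each with a path that joins its two ends; all of them are computed here along the path that bonds the substituted carbon of the alkyne to the carbon end of the dipole, and vary in the group trans to the oxygen on the thiocarbonyl S-oxide's methyl-bearing carbon and in the group on the triple bond; the same holds of this reaction, which is not one of them. The level is ωB97M-V/def2-TZVP//B3LYP-D3(BJ)/def2-SVP in the gas phase, the energies are electronic, and a barrier counts from the separated molecules. On the card the middle eight tenths of the barriers run from 17.0 kcal/mol to 23.7 kcal/mol, around a median of 19.5 kcal/mol: that median is the estimate for this reaction. The card's test on itself: each member is left out in turn and given the median of the others; the mean absolute error is 1.9 kcal/mol, and 64% of the estimates lie within two kcal/mol. Computed for this reaction itself, the barrier is 24.7 kcal/mol. Against the card's middle eight tenths this barrier lies over the span's upper end. At 5.2 kcal/mol too low, the estimate's miss is larger than the card's mean error of 1.9 kcal/mol. At the saddle point, C5-C9: between 2.32 Å and 2.54 Å in eight of ten of the card's reactions, 2.41 Å in their median, which is the estimate, 2.42 Å in the calculation, 0.01 Å apart; O7-C4: between 1.90 Å and 2.04 Å in eight of ten of the card's reactions, 1.97 Å in their median, which is the estimate, 1.94 Å in the calculation, 0.03 Å apart. Of the two forming bonds, estimate and calculation have the same one as the longer: C5-C9. As judged by how far its bonds have changed, the saddle point is early.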